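`CC(C)(C)O/[C:9]([CH:6]=[CH2:2])=[CH:4]/[CH:3]=[CH:5]\[CH3:8]>>CC(C)(C)O[C:9](=[CH:6]/[CH3:2])/[CH:4]=[CH:3]\[CH:5]=[CH2:8]`

`c1cc(/[C:9]([CH:6]=[CH2:2])=[CH:4]/[CH:3]=[CH:5]\[CH3:8])co1>>c1cc([C:9](=[CH:6]/[CH3:2])/[CH:4]=[CH:3]\[CH:5]=[CH2:8])co1`

The two reactions drawn here belong to one class: read from left to right, each is a [1,7]-sigmatropic hydrogen shift. The single change between the two structures is the group on C9: a tert-butoxy group, joined through its oxygen, in the tert-butoxy member, and a furan ring, joined through one of its carbons, in the 3-furyl member. Each molecule is an open chain of seven carbons, running C2, C6, C9, C4, C3, C5, C8, with three conjugated double bonds, C6-C2, C4-C9 and C5-C3. C8 is the carbon of a methyl group and carries H8. In both reactions, H8 passes from one end of the chain to the other: the H8-C8 bond breaks and the H8-C2 bond forms. In the same step, C6-C2, C4-C9 and C5-C3 each drop to a single bond, while C9-C6, C3-C4 and C8-C5 each rise to a double bond. C9 neither gains nor loses a bond, and it lies two bonds from C2 and four bonds from C8, so the changed group sits further off from the atoms that exchange H8. Each product is an isomer of its reactant, with a methyl group at C2, a methylene end at C8, and the group still on C9.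

Every barrier below is an electronic energy at B3LYP-D3(BJ)/def2-SVP; for either member a barrier is the height above the reactant at its lowest located minimum; at 1.0 kcal/mol or less a gap counts as too close to call; the geometries come from the gas phase for both media. In the gas phase one finds a barrier of 22.9 kcal/mol for the tert-butoxy member and of 21.8 kcal/mol for the 3-furyl member: the two lie 1.1 kcal/mol apart, and the 3-furyl member has the lower barrier. In a conductor-like polarizable continuum model of acetonitrile, the tert-butoxy member has a barrier of 23.4 kcal/mol and the 3-furyl member one of 22.2 kcal/mol; between the two lies a gap of 1.2 kcal/mol, the 3-furyl member being the lower. The barriers move by +0.5 kcal/mol for the tert-butoxy member and by +0.4 kcal/mol for the 3-furyl member between the gas phase and the conductor-like model of acetonitrile; taken as the 3-furyl member's barrier less the tert-butoxy member's, the gap is -1.1 kcal/mol in the gas phase and -1.2 kcal/mol in the conductor-like model of acetonitrile, a move of 0.1 kcal/mol. Across 164 counted pairs of 66 reactions in this class, 0.5 kcal/mol is the median size of a barrier's move and 0.1 kcal/mol that of a gap's; eight of ten gaps move by 0.5 kcal/mol or less; counted over the 102 pairs whose gap is called in the gas phase: the same order in the conductor-like model of acetonitrile in 95, the other order in none, too close to call in 7; this pair is among those counted. With a further pair of the class in view, the gap in the conductor-like model of acetonitrile is usually found within 0.5 kcal/mol of the gap in the gas phase; against a gap's 0.1 kcal/mol, a barrier's own median move is 0.5 kcal/mol: twice as much or more; how true the continuum model is lies outside these numbers. With 0.1 kcal/mol, the move of this pair's gap lies within the 0.5 kcal/mol that eight of ten keep; and the order stands: the lower barrier is the 3-furyl member's in the gas phase and in the conductor-like model of acetonitrile.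

How often such an estimate holds was counted on some computed cases of the class; for further cases it may hold less often.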